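If both lactones come from the same two molecules, where exactly do the two paths part, and what does the calculation find on each?

Let us begin with what the two paths share, and take the starting structures one at a time. The molecule `CC(C)[C:2](C)=[C:5]=O` has C2 carrying a methyl group and an isopropyl group, and C2 is doubly bonded to C5, which is doubly bonded to its own oxygen. The molecule `COC(=O)[CH:3]=[O:9]` has C3 carrying a hydrogen and a methyl ester group, and C3 is doubly bonded to O9. With its labels in place, the reaction reads `CC(C)[C:2](C)=[C:5]=O.COC(=O)[CH:3]=[O:9]>>COC(=O)[C@@H:3]1[C@:2](C)(C(C)C)[C:5](=O)[O:9]1`.

Now look at which bonds change. Two new bonds form, C2-C3 and C5-O9. In the same step, C2-C5 drops to a single bond and C3-O9 drops to a single bond. Each product has a four-membered ring. Going round that ring, we meet C2, C3, O9 and C5. The methyl and isopropyl groups stay on C2, and the ester group stays on C3.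

So the bond list is one and the same for both paths, and the fork lies elsewhere. The two products are `COC(=O)[C@H:3]1[O:9][C:5](=O)[C@@:2]1(C)C(C)C`, the cis lactone, and `COC(=O)[C@@H:3]1[O:9][C:5](=O)[C@@:2]1(C)C(C)C`, the trans lactone. Their atoms are joined in the same order, and they differ only in the configuration at C3. The paths therefore go by the names of their products, the cis lactone path and the trans lactone path. In both transition states the ester carbonyl group lies s-trans to the reacting C3-O9 double bond.

That leaves three open questions. How far have the two forming bonds come at each transition state? How high is each barrier? And in what do the two transition states differ from each other?

One note on terms comes before the answers: by bond order is meant the Wiberg bond order in the IAO basis, by charge the IAO charge, at B3LYP-D3(BJ)/def2-SVP. Let us take the optimised structures in turn, beginning with the distances between the atoms that are joining up. The calculation has lengths of 2.20 Å for C2-C3 and 1.99 Å for C5-O9 at the transition state of the cis lactone path. Beside these stand lengths of 2.13 Å for C2-C3 and 2.02 Å for C5-O9 at the transition state of the trans lactone path. As for the position of these structures along the way from molecules to ring, the transition state is early in both paths.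

The drawn structures tell us which bonds change, but they carry no heights, and for those we turn to the energies. Unless something else is named, an energy here is an electronic energy at ωB97M-V/def2-TZVP on geometries from B3LYP-D3(BJ)/def2-SVP in the gas phase, and a barrier is counted from the separated molecules. Both paths begin from the same two molecules, and here from the trans lactone path to the cis lactone path the barrier in electronic energy above the separated molecules at ωB97M-V/def2-TZVP//B3LYP-D3(BJ)/def2-SVP in the gas phase goes up by 1.6 kcal/mol, from 21.2 kcal/mol to 22.8 kcal/mol. Of the two, the trans lactone path is favoured over the cis lactone path, of the paths computed.

Now we can set the two transition states side by side, one question at a time. Look again at the new carbon-carbon bond, the one joining C2 to C3. C2-C3 at the transition state of the trans lactone path, 2.13 Å, is shorter than that bond at the transition state of the cis lactone path, 2.20 Å. What about O9, the atom taking up the new bond to C5? The charge on O9 at the transition state of the trans lactone path, -0.49 e, is more negative than that at the transition state of the cis lactone path, -0.46 e. And the three ring carbons? The two paths are about the same in the charge on C2, the charge on C5 and the charge on C3, all at the transition state.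

Next, consider the two lactones as finished products: here the reaction energy in electronic energy between the separate, relaxed molecules of the two sides at ωB97M-V/def2-TZVP//B3LYP-D3(BJ)/def2-SVP in the gas phase on the cis lactone path, -40.3 kcal/mol, is higher than that on the trans lactone path, -41.4 kcal/mol. One more pair of numbers is worth having beside the barriers already given, the energies from the method that supplied the geometries: the barrier in electronic energy above the separated molecules at B3LYP-D3(BJ)/def2-SVP in the gas phase on the trans lactone path, 17.2 kcal/mol, is lower than that on the cis lactone path, 18.4 kcal/mol.

Does the C2-C3 distance at the transition state go along with the barrier here?

In this pair the lower barrier in electronic energy above the separated molecules at ωB97M-V/def2-TZVP//B3LYP-D3(BJ)/def2-SVP in the gas phase goes with the shorter C2-C3 distance at the transition state.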